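Take the drawing, `C[Si](C)(C)C[C:8](=[CH2:7])[CH2:5][N:2]=[N+:4]=[N-:3]>>C[Si](C)(C)C[C:8]([CH2:7][N:3]=[N+:4]=[N-:2])=[CH2:5]`, and ask what sits at the reacting atoms. C5 and C7 are methylene ends, with two hydrogens on each. Between them stands C8, and C8 carries a trimethylsilylmethyl group: a methylene carbon bonded to a silicon atom that bears three methyl groups. What is the reactant, then? It is an allylic azide: the alkene joins C8 to C7, and the azide is bonded to C5 through N2, with N4 in the middle and N3 at the free end. The step drawn here, read from left to right, is a [3,3]-sigmatropic shift of an allylic azide (Winstein rearrangement). The molecules on the two sides of this step are the same, though atoms have changed places: the step is degenerate. Which bonds must change? N3-C7 forms and N2-C5 breaks. And the carbon chain between them? C5-C8 rises to a double bond, and C8-C7 drops to a single bond. Where does the formal negative charge of the azide stand? On the left of the arrow you find it on N3; on the right, N2 is the free end and bears it. The structures are the gas-phase ones throughout, and a solvent model is laid on them in single-point calculations; every barrier is taken from the reactant at its lowest located minimum; one level serves throughout, B3LYP-D3(BJ)/def2-SVP, and the energies are electronic. In the gas phase this step's barrier is 24.8 kcal/mol; in a conductor-like polarizable continuum model of acetonitrile it is 23.2 kcal/mol, a shift of -1.6 kcal/mol with the change of medium. Looking at all 140 counted steps of this class, the barrier shifts by a median of -1.7 kcal/mol, in eight of ten steps by -2.6 kcal/mol to -0.7 kcal/mol; this step, itself counted, lies within that span. Where a further step of this class comes in, to get the barrier in the conductor-like model of acetonitrile, take 1.7 kcal/mol off the one in the gas phase, the margin being 1.0 kcal/mol, the span's greatest distance from the median; such a margin leaves the continuum model's own error aside; with 1.0 kcal/mol of margin on 1.7 kcal/mol, eight cases of ten share the sign of the shift, while its size runs from -2.6 kcal/mol to -0.7 kcal/mol. This step's barrier by the rule is 24.8 kcal/mol less 1.7 kcal/mol, which is 23.1 kcal/mol; the calculation in the conductor-like model of acetonitrile gives 23.2 kcal/mol, and that leaves 0.1 kcal/mol, inside the margin; the barrier in the gas phase, left as it is, lies 1.6 kcal/mol from the value computed in the conductor-like model of acetonitrile.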